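In `CSc1ccc([N:3]=[N+:8]=[N-:9])cc1.C1[CH:2]=[CH:6]1>>CSc1ccc([N:3]2[N:8]=[N:9][C@@H:6]3C[C@H:2]23)cc1` the bonds to be made are N3-C2 and N9-C6, and nothing in the drawing breaks outright. C2-C6 drops to a single bond. N3-N8 drops to a single bond as well.

Which atoms carry these changes? N3 is the azide nitrogen that holds the benzene ring, and a methylthio group stands para to it on that ring. N8 sits in the middle of the azide chain and bears the formal positive charge, while the terminal N9 bears the formal negative one. C2 and C6 are the two alkene carbons of a three-membered ring, each with one hydrogen, and a methylene carbon links them.

What does the product look like? N3, N8, N9, C6 and C2 make up a five-membered ring, which shares C2-C6 with the three-membered ring. The formal charges of the azide are gone, and the aryl group stays on N3. The benzene ring and the methylthio group take part in none of the drawn changes.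

The step drawn here, read from left to right, is a 1,3-dipolar cycloaddition of an azide to an alkene.

Where does the saddle point come from? It was optimised at B3LYP-D3(BJ)/def2-SVP, as were the minima on both sides, and there the reacting atoms form a ring of five atoms. Every other level here is a single point on those structures. Two questions are open for this one saddle point: what does each other level do to the barrier, and how high is the barrier at each?

For the energies, unless something else is named, an energy here is an electronic energy at B3LYP-D3(BJ)/def2-SVP in the gas phase and a barrier is counted from the separated molecules.

What does the dispersion term contribute? At B3LYP-D3(BJ)/def2-SVP, in electronic energy, the D3(BJ) dispersion term lowers the barrier, counted from the separated molecules, by 5.5 kcal/mol.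

And what does a single point at M06-2X/6-311+G(d,p) do? From B3LYP-D3(BJ)/def2-SVP to M06-2X/6-311+G(d,p)//B3LYP-D3(BJ)/def2-SVP the barrier, counted from the separated molecules, rises by 5.0 kcal/mol; both barriers are in electronic energy in the gas phase.

Next, the same question for M06-2X/6-31G(d). From B3LYP-D3(BJ)/def2-SVP to M06-2X/6-31G(d)//B3LYP-D3(BJ)/def2-SVP the barrier, counted from the separated molecules, rises by 3.6 kcal/mol; both barriers are in electronic energy in the gas phase.

With the shifts told, how high is the barrier itself? In the calculation, one set of structures, the saddle point and the minima on both sides as optimised at B3LYP-D3(BJ)/def2-SVP, gives a barrier in electronic energy above the separated molecules in the gas phase of 8.9 kcal/mol at B3LYP-D3(BJ)/def2-SVP, 14.4 kcal/mol at B3LYP/def2-SVP, 13.9 kcal/mol at M06-2X/6-311+G(d,p) and 12.5 kcal/mol at M06-2X/6-31G(d).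

What remains is the energy between the two ends of the step, the separated azide and three-membered ring on one side and the product on the other. The geometry's own level comes out with a reaction energy that comes to -53.9 kcal/mol between the separate, relaxed molecules of the two sides, in electronic energy at B3LYP-D3(BJ)/def2-SVP in the gas phase. Next in the series stands a reaction energy that comes to -48.2 kcal/mol between the separate, relaxed molecules of the two sides, in electronic energy at B3LYP/def2-SVP//B3LYP-D3(BJ)/def2-SVP in the gas phase. Then comes a reaction energy that comes to -55.9 kcal/mol between the separate, relaxed molecules of the two sides, in electronic energy at M06-2X/6-311+G(d,p)//B3LYP-D3(BJ)/def2-SVP in the gas phase. Closing the series is a reaction energy that comes to -59.7 kcal/mol between the separate, relaxed molecules of the two sides, in electronic energy at M06-2X/6-31G(d)//B3LYP-D3(BJ)/def2-SVP in the gas phase.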